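The question is how the step `O=[C:6]=[C:8](F)F.CC(C)C(C)(C)[C:3]#[CH:9]>>CC(C)C(C)(C)[C:3]1=[CH:9][C:8](F)(F)[C:6]1=O` runs, bond by bond, from the ketene and the alkyne to the ring.

In `O=[C:6]=[C:8](F)F`, C6 carries the oxygen atom and a double bond to C8, and C8 carries two fluorine atoms. In `CC(C)C(C)(C)[C:3]#[CH:9]`, C9 is the terminal carbon with one hydrogen atom, and C3, joined to C9 by the triple bond, stands next to a quaternary carbon that bears two methyl groups and an isopropyl group. The product `CC(C)C(C)(C)C1=CC(F)(F)C1=O` holds a ring of four carbon atoms. Its labelled form `CC(C)C(C)(C)[C:3]1=[CH:9][C:8](F)(F)[C:6]1=O` has C6 bonded to C3 and C8 bonded to C9, so the ring runs C3, C9, C8, C6 and back to C3. The two carbons of the ketene, C6 and C8, thus each gain a partner from the alkyne, C3 and C9. The oxygen atom stays on C6, both fluorine atoms stay on C8, the hydrogen atom stays on C9, and the branched group stays on C3.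

Two bonds form, C8-C9 and C6-C3. C8-C6 drops to a single bond. C3-C9 is drawn triple in the alkyne and double in the ring. As drawn, from left to right, this step is a [2+2] cycloaddition of a ketene with an alkyne to a cyclobutenone.

The drawings stop there, and the rest comes from the calculation. Bond orders are Wiberg bond orders in the IAO basis. Do the two new bonds change together or one after the other? Along the path C6-C3 changes before C8-C9.

The energy profile comes next. For all of it, the setting, unless another is named: electronic energy, B3LYP-D3(BJ)/def2-SVP, the gas phase, with a barrier measured from the complex of the two partners. The path runs in one stage. How high is the barrier? The step has a 7.0 kcal/mol barrier at B3LYP-D3(BJ)/def2-SVP in the gas phase, in electronic energy, above the complex of the two partners, beside a 9.2 kcal/mol barrier at ωB97M-V/def2-TZVP//B3LYP-D3(BJ)/def2-SVP in the gas phase, in electronic energy, above the complex of the two partners.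

Where does the transition state lie? 20% of the stretch of the path in which the bonds change lies before the transition state. By the bond orders, the two forming bonds have made 22% of their change in bond order at the transition state, on average: by that measure (under 40% early, over 60% late) it is early; where it lies on the way, in per cent of the stretch, is another measure. Which of the two new bonds has come further there? At the transition state, C8-C9 is less advanced than C6-C3. By what point has each new bond made half of its change? C6-C3 has made half of its change by 25% of the stretch of the path in which the bonds change, and C8-C9 has made half of its change by 69% of that stretch.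

The atoms to look at are C3 and C6 for one new bond, C8 and C9 for the other: at 50% of the stretch of the path in which the bonds change, the electronic energy at B3LYP-D3(BJ)/def2-SVP in the gas phase is 3.3 kcal/mol above the complex of the two partners, with C8-C9 at 2.52 Å (bond order 0.30), C6-C3 at 1.58 Å (0.75). Then look again at C6-C3 and C8-C9: at 99% of that stretch the energy is -31.6 kcal/mol, with C8-C9 at 1.62 Å (bond order 0.92), C6-C3 at 1.49 Å (0.96).

From the point at 99% of that stretch the energy has 35.5 kcal/mol yet to fall to the minimum at the product end of the path. The calculation gives a -67.1 kcal/mol reaction energy at B3LYP-D3(BJ)/def2-SVP in the gas phase, in electronic energy, between the minima at the two ends of the path.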